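In `CCC[C:4](=[O:10])[CH:8]=[C:5]=[O:9]` a propyl chain sits on the carbonyl carbon C4, which carries O10, and C4 is joined through the methine carbon C8 to the ketene carbon C5, which carries O9. In `C[C:6]#[CH:7]`, propyne, the internal alkyne carbon C6 bears a methyl group and the terminal alkyne carbon C7 bears a hydrogen. The step as drawn is `CCC[C:4](=[O:10])[CH:8]=[C:5]=[O:9].C[C:6]#[CH:7]>>CCC[c:4]1[o:10][c:6](C)[cH:7][c:5](=[O:9])[cH:8]1`. The step drawn here, read from left to right, is a [4+2] cycloaddition of an alpha-oxoketene with an alkyne to a 4H-pyran-4-one. The chain O10, C4, C8, C5 supplies four ring atoms, and the alkyne carbons C6 and C7 supply two. Two bonds form, one at each end of that chain: O10-C6 links the carbonyl oxygen to the methyl-bearing alkyne carbon, and C5-C7 links the ketene carbon to the terminal alkyne carbon. Propyne has two different ends, and the step as drawn pairs C6 with O10 and C7 with C5. Within the chain, O10-C4 drops to a single bond, C4-C8 rises to a double bond, and C8-C5 drops to a single bond. The triple bond C6-C7 becomes a double bond. The new six-membered ring of `CCC[c:4]1[cH:8][c:5](=[O:9])[cH:7][c:6](C)[o:10]1` has O10 as its one ring oxygen, with the propyl chain on C4 and the methyl group on C6 at its two sides; O9 stands on C5 as an exocyclic carbonyl oxygen, and C7 and C8 each bear a hydrogen. Barriers from the separated molecules, in electronic energy, in the gas phase, on geometries optimised at B3LYP-D3(BJ)/def2-SVP. From B3LYP-D3(BJ)/def2-SVP to B3LYP-D3(BJ)/def2-TZVP this step's barrier goes from 12.2 kcal/mol to 16.0 kcal/mol: by +3.8 kcal/mol. Of its class 127 steps are computed alike: for them that move has a median of +3.4 kcal/mol, and eight of ten lie between +2.9 kcal/mol and +4.1 kcal/mol: this step lies inside that span. For a next step of this class computed alike: add the class's median to the barrier at B3LYP-D3(BJ)/def2-SVP and allow for 0.7 kcal/mol: in eight of ten or more of these steps the sum lay that near the barrier at B3LYP-D3(BJ)/def2-TZVP. On this step itself 12.2 kcal/mol with the median added gives 15.6 kcal/mol, 0.4 kcal/mol from the 16.0 kcal/mol at B3LYP-D3(BJ)/def2-TZVP: within that allowance; with nothing added the two barriers lie 3.8 kcal/mol apart; this step is one of the 127 steps counted.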